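Take the step as drawn: `N#CC[N:8]=[N+:3]=[N-:7].COC(=O)O[CH:2]=[C:6](C)C>>COC(=O)O[C@@H:2]1[N:8](CC#N)[N:3]=[N:7][C:6]1(C)C`. The alkene partner `COC(=O)O[CH:2]=[C:6](C)C` carries the carbonate oxygen on C2 and two methyl groups on C6. The azide `N#CC[N:8]=[N+:3]=[N-:7]` carries a cyanomethyl group on N8, and the second member, `C=CC[N:8]=[N+:3]=[N-:7]`, carries an allyl group at that same position. N8-C2 and N7-C6 are the new bonds, and they close a ring of five atoms in the product `COC(=O)O[C@@H:2]1[N:8](CC#N)[N:3]=[N:7][C:6]1(C)C`. The one change between the members sits on N8, an atom that gains a bond.

The forecaster reasoned that the oxygen on C2 would make the alkene the electron-giving partner. It reasoned that the cyano group would pull electron density through the methylene and make the azide a better acceptor. The allyl group was thought to offer no such help. The forecaster expected the cyanomethyl azide to have the lower barrier. The forecaster judged that one such group should have a real but moderate effect on the gap between the two barriers.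

Unless the sentence names something else, read every energy as electronic energy at ωB97M-V/def2-TZVP on geometries from B3LYP-D3(BJ)/def2-SVP in the gas phase and every barrier as measured from the separated molecules. The blind forecast that the cyanomethyl member would have the lower barrier holds: the barrier in electronic energy above the separated molecules at ωB97M-V/def2-TZVP//B3LYP-D3(BJ)/def2-SVP in the gas phase for the allyl member, 18.6 kcal/mol, is higher than that for the cyanomethyl member, 16.2 kcal/mol. On the size of the difference, the blind forecast of 2.0 kcal/mol for the gap by which the cyanomethyl member would lie below the other, both barriers taken in electronic energy above the separated molecules at ωB97M-V/def2-TZVP//B3LYP-D3(BJ)/def2-SVP in the gas phase, came out 0.4 kcal/mol too small, which counts as a hit. Stated from one member to the other, the barrier in electronic energy above the separated molecules at ωB97M-V/def2-TZVP//B3LYP-D3(BJ)/def2-SVP in the gas phase of the allyl member lies 2.4 kcal/mol above that of the cyanomethyl member.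

The varied group stands on N8. The next bond to ask about is N8-C2. N8-C2 at the transition state of the allyl member, 2.17 Å, is shorter than that bond at the transition state of the cyanomethyl member, 2.22 Å. The other new bond of the step is N7-C6. Within the cyanomethyl member, N7-C6 at the transition state of the cyanomethyl member, 2.09 Å, is shorter than N8-C2, 2.22 Å. Within the allyl member, N7-C6 at the transition state of the allyl member, 2.10 Å, is shorter than N8-C2, 2.17 Å. By bond order is meant the Wiberg bond order in the IAO basis, at B3LYP-D3(BJ)/def2-SVP. Set side by side on that measure and on distance, the two members are about the same in the N7-C6 distance, the share of its change in bond order that N8-C2 has made and the share of its change in bond order that N7-C6 has made, all at the transition state. As for the position along the path, the transition state is early in both members.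

The step ends in the ring product, and the reaction energy in electronic energy between the separate, relaxed molecules of the two sides at ωB97M-V/def2-TZVP//B3LYP-D3(BJ)/def2-SVP in the gas phase for the cyanomethyl member, -39.6 kcal/mol, is lower than that for the allyl member, -37.8 kcal/mol. For the reader who wishes to weigh the effect against the method, the barrier in electronic energy above the separated molecules at B3LYP-D3(BJ)/def2-SVP in the gas phase for the allyl member, 11.0 kcal/mol, is higher than that for the cyanomethyl member, 8.7 kcal/mol.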